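Bonds to make and break in `COC(=O)[CH:8]=[N+:5]=[N-:4].c1coc([C:2]#[N:7])n1>>COC(=O)[C@@H:8]1[N:5]=[N:4][N:7]=[C:2]1c1ncco1`: the two to make are C8-C2 and N4-N7, and the list of bonds to break is empty. The step drawn here, read from left to right, is a 1,3-dipolar cycloaddition of a diazo compound to a nitrile.

On the left stands methyl diazoacetate, `COC(=O)[CH:8]=[N+:5]=[N-:4]`. C8 is its diazo carbon, carrying one hydrogen and the methyl ester group, and it is double-bonded to N5. N5 is the central nitrogen, with the formal plus charge; N4 is the terminal nitrogen, with the formal minus charge. Its partner is an oxazole, `[N:7]#[C:2]c1ncco1`, with a cyano group on the ring carbon between the ring oxygen and the ring nitrogen. C2 is the cyano carbon and N7 the cyano nitrogen, triple-bonded to each other.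

On the right stands one neutral molecule, `COC(=O)[C@@H:8]1[N:5]=[N:4][N:7]=[C:2]1c1ncco1`: a five-membered triazole ring running C8, N5, N4, N7, C2 and back to C8. C8-N5 drops to a single bond. The ring's double bonds are N5-N4 and C2-N7. C8 now has four single bonds, to its hydrogen, the ester carbon, N5 and C2, and it is drawn as a defined stereocentre. C2 carries the oxazole ring.

Each reaction energy is taken between the separate, relaxed molecules of the two sides; the two levels differ in how the energy is computed, not in the structures: the geometries are those of B3LYP-D3(BJ)/def2-SVP; the energies are electronic, in the gas phase. This step's reaction energy is -9.1 kcal/mol at B3LYP-D3(BJ)/def2-SVP and -12.4 kcal/mol at ωB97M-V/def2-TZVP: the reaction energy shifts by -3.3 kcal/mol. In this class, with 63 steps counted, the shift has its median at -2.8 kcal/mol; -4.2 kcal/mol to -0.4 kcal/mol holds eight of ten; among those counted, this step lies inside that span. With a further step of this class in hand, take 2.8 kcal/mol off the value at B3LYP-D3(BJ)/def2-SVP, and the result estimates that step's reaction energy at ωB97M-V/def2-TZVP, with a margin of 2.4 kcal/mol, as far as that span reaches from the median; the margin tells how well the one level can stand in for the other in this class, not how accurate either is. This step by the rule: -9.1 kcal/mol less 2.8 kcal/mol comes to -11.9 kcal/mol; the value computed at ωB97M-V/def2-TZVP is -12.4 kcal/mol, a gap of 0.5 kcal/mol, inside the margin.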